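Picture what the forecaster had in front of it. It had the reactant `C[C:1](C)([C:6](=O)[O:7]O)[NH2:8]`, the product `C[C:1](C)([O:7]O)[C:6](=O)[NH2:8]`, the list of bonds that change, and the level and medium of the calculation. What did it lack? Every number: no geometry of the saddle point, no energy, no bond order.

Read the drawings yourself before we listen to it. In the reactant, C1 carries two methyl groups, the amino nitrogen N8 and the carbonyl carbon C6, and C6 carries the peroxy oxygen O7. In the product the two substituents have changed places. C6-N8 forms and C1-O7 forms; C6-O7 breaks and C1-N8 breaks. The four atoms C1, C6, O7 and N8 make a ring of four at the transition state.

How did the forecaster get to a barrier? The forecaster reasoned that the lone pair on nitrogen would attack the carbonyl carbon, and that the carbonyl oxygen would take up electron density there. It thought that the peroxy oxygen should leave the acyl carbon reasonably well, and that the methyl groups would steady any positive character on the quaternary carbon. The forecaster argued that a ring of four with poor overlap and two bonds breaking at once should be costly, so it expected a barrier above that of a simple nucleophilic addition.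

And the geometry? The forecaster pictured the forming bond from nitrogen to the carbonyl carbon as still long. It expected the breaking bond from that carbon to the peroxy oxygen to be stretched, with both somewhere between bonded and nonbonded.

Where would the transition state stand? The forecaster reasoned that the energy release it expected would pull the transition state toward the reactant side, while the four-centre constraint would demand much bond reorganisation. It concluded that the transition state would be central.

Now the calculation, geometry before energy. The saddle point shows 1.46 Å for C6-N8 and 2.35 Å for C1-O7 and 1.54 Å for C6-O7 and 2.25 Å for C1-N8 at the transition state. A word on definitions, which you need from here: the charges are IAO charges and the bond orders are of Wiberg's kind, in the IAO basis, at B3LYP-D3(BJ)/def2-SVP on the data set's geometries. What do the bonds at C6 look like in these terms? The calculation gives C6-N8 with a bond order of 0.90 at the transition state and C6-O7 with a bond order of 0.72. For the bonds at C1 it gives C1-O7 with a bond order of 0.13 and C1-N8 with a bond order of 0.27. How far has each come? On the two forming bonds: C6-N8 has made 73% of its change in bond order, and C1-O7 has made 13% of its change in bond order. On the two breaking bonds: C6-O7 has made 36% of its change in bond order, and C1-N8 has made 74% of its change in bond order. Over the whole ring, the four forming and breaking bonds have made 49% of their change in bond order on average, and the calculation gives a synchronicity of 0.67 at the transition state.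

The charges at the two carbons are the next thing to look at. The calculation puts 0.25 e on C1 at the transition state and 0.49 e on C6.

Now you need energies, and a convention for them: what follows is electronic energy at B3LYP-D3/TZVP in the gas phase wherever nothing else is named, with each barrier counted from the reactant as the data set optimised it on its own. Bond orders and charges are ours, at B3LYP-D3(BJ)/def2-SVP on the geometries of the RGD1 data set; the energies are that set's own, at B3LYP-D3/TZVP; the set assigned the saddle point to this reaction with a trained classifier, and it reports no path followed from it at a DFT level. How high is the climb? The calculation gives a barrier of 64.8 kcal/mol in electronic energy at B3LYP-D3/TZVP in the gas phase (above the reactant as the data set optimised it on its own). Between the two sides it gives a reaction energy of -7.9 kcal/mol in electronic energy at B3LYP-D3/TZVP in the gas phase (between the molecules of the two sides, each as the data set optimised it on its own). For the way back you have a reverse barrier in electronic energy at B3LYP-D3/TZVP in the gas phase (above the product as the data set optimised it on its own) that comes to 72.7 kcal/mol.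

That leaves the verdicts, item by item. On the barrier: the blind forecast of 46.0 kcal/mol for the barrier in electronic energy at B3LYP-D3/TZVP in the gas phase (above the reactant as the data set optimised it on its own) came out 18.8 kcal/mol too low. On the forming bond at the carbonyl carbon: the blind forecast of 1.95 Å for C6-N8 at the transition state came out 0.49 Å too long. On the breaking bond at the same carbon: the forecast of 1.80 Å for C6-O7 came out 0.26 Å too long. On the position of the transition state: the blind forecast that the transition state would be central holds: the transition state is central.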